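`C(=O)(c1cc(c2c(o1)cccc2)=O)N(C[CH:9]=[CH2:8])c1c(ccc(-c2cn(nn2)CCN2CCCC2)[c:4]1)C(=O)CC`

Student: What happens at C4 in this step, `C(=O)(c1cc(c2c(o1)cccc2)=O)N(C[CH:9]=[CH2:8])c1c(ccc(-c2cn(nn2)CCN2CCCC2)[c:4]1)C(=O)CC>>C1CCCN1CCn1nnc(c1)-c1[c:4]2[C@@H:9]([CH2:8])CN(c2c(cc1)C(=O)CC)C(c1cc(=O)c2ccccc2o1)=O`?

Tutor: Let us begin with what is drawn around the reacting atoms. C4 is a carbon of the benzene ring, it carries no hydrogen, and it bears the unpaired electron. On one side of it stands the ring carbon that holds the triazole ring; on the other stands the ring carbon that holds the amide nitrogen. That nitrogen carries the amide carbonyl group, joined to the fused oxygen-containing rings, and also the allyl group. In the allyl group, a methylene links the nitrogen to C9, and C9 is doubly bonded to the terminal carbon C8. The propanoyl group sits on the benzene ring as well, beside the carbon that holds the nitrogen.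

Now compare the two sides. C9-C4 forms, and C8-C9 becomes single. In the product, C9 is a ring atom and C8 is a methylene group bearing the unpaired electron. As drawn, the step is a closure of a five-membered ring by an aryl radical onto an allyl group.

Three questions are open. How long is the forming bond at the saddle point? What has happened to the alkene bond there? And how large is the barrier?

The alkene bond comes in with C8-C9 at 1.33 Å in the path's first minimum. The calculation places C9-C4 measuring 2.32 Å at the transition state, beside C8-C9 of length 1.34 Å in the transition structure. The two bonds then appear as C9-C4 measuring 1.53 Å at the product end and C8-C9 measuring 1.49 Å at the path's end.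

On to the energies: barriers count from the minimum on the reactant side, in gas-phase electronic energy. Both geometries and energies rest on OrbMol v2, a neural network potential. The climb comes out as a barrier of 1.2 kcal/mol. For the step as a whole, the calculation shows a reaction energy of -34.2 kcal/mol, between the minima at either end. The barrier is that of a single initial conformer. The potential approximates ωB97M-V/def2-TZVPD.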